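`C1=[N:3][C@@H:2]2[C@H](CO1)[CH2:1]2`

Three atoms make up the ring in which the bonds change at the saddle point: C1, C2 and H2. The starting material is `C1=[N:3][C@@H:2]2[C@H](CO1)[CH2:1]2`, a cyclopropane joined to a six-membered ring that holds an oxygen and a carbon-nitrogen double bond. C2 is the cyclopropane carbon that carries N3 and H2, and C1 is the methylene carbon of the small ring.

To reach `C1=[N+:3]=[C-:2][C@@H]([CH3:1])CO1`, the C1-C2 bond breaks and the cyclopropane opens. The C2-H2 bond breaks, and the C1-H2 bond forms, so C1 ends as a methyl group on the neighbouring ring carbon. C2 is left with no hydrogen and is drawn with a negative charge, next to N3, which is drawn with a positive charge and two double bonds. The N3-C2 bond rises to a double bond.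

The geometries of the saddle point and of the minima on both sides were found at B3LYP-D3(BJ)/def2-SVP. Every other level named below is a single point on those structures. How high is the climb for this hydrogen shift with ring opening? How does the number move when the level changes? What does the product cost against the starting material?

A word on the convention comes before any energy: what follows is electronic energy at B3LYP-D3(BJ)/def2-SVP in the gas phase wherever nothing else is named, with each barrier counted from the minimum at the reactant end of the path.

For the climb itself, with the saddle point and the minima on both sides kept as optimised at B3LYP-D3(BJ)/def2-SVP, the barrier in electronic energy above the minimum at the reactant end of the path in the gas phase comes to 70.5 kcal/mol at B3LYP/def2-SVP, 71.6 kcal/mol at M06-2X/def2-TZVP, 69.2 kcal/mol at ωB97M-V/def2-TZVP and 70.2 kcal/mol at B3LYP-D3(BJ)/def2-SVP.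

Next the energy of the product side. At the geometry's own level the calculation gives a reaction energy of 47.1 kcal/mol in electronic energy between the minima at the two ends of the path at B3LYP-D3(BJ)/def2-SVP in the gas phase. With the dispersion term left off, the calculation gives a reaction energy of 47.7 kcal/mol in electronic energy between the minima at the two ends of the path at B3LYP/def2-SVP//B3LYP-D3(BJ)/def2-SVP in the gas phase. The next functional gives a reaction energy of 51.5 kcal/mol in electronic energy between the minima at the two ends of the path at M06-2X/def2-TZVP//B3LYP-D3(BJ)/def2-SVP in the gas phase. The remaining functional gives a reaction energy of 47.8 kcal/mol in electronic energy between the minima at the two ends of the path at ωB97M-V/def2-TZVP//B3LYP-D3(BJ)/def2-SVP in the gas phase.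

Now the shifts of the barrier against the geometry's own level, in the same order. According to the calculation, going from B3LYP-D3(BJ)/def2-SVP to B3LYP/def2-SVP//B3LYP-D3(BJ)/def2-SVP, in electronic energy in the gas phase, moves the barrier, counted from the minimum at the reactant end of the path, by 0.2 kcal/mol, which counts as about the same. According to the calculation, going from B3LYP-D3(BJ)/def2-SVP to M06-2X/def2-TZVP//B3LYP-D3(BJ)/def2-SVP, in electronic energy in the gas phase, raises the barrier, counted from the minimum at the reactant end of the path, by 1.3 kcal/mol.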